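Start with what hangs on the three-membered ring in this reaction: `COC(OC)[C@:3]1(C)[CH2:9][N:2]1[N:8]=O>>COC(OC)[C:3](C)=[CH2:9].O=[N+:8]=[N-:2]`. The ring holds C3, C9 and N2. C3 carries a methyl group and a carbon bearing two methoxy groups. C9 is a plain methylene with two hydrogens. N2 carries the nitroso group through N8. So the two ring carbons differ: C3 has no hydrogen, C9 has two.

The step drawn here, read from left to right, is a cheletropic loss of nitrous oxide from an N-nitrosoaziridine.

What has to happen? C3-N2 breaks and C9-N2 breaks in the same step. C3-C9 rises to a double bond, and N2-N8 rises to a double bond. The products are `C=C(C)C(OC)OC` and `[N-]=[N+]=O`.

That leaves you with open questions. Do the two bonds to N2 go at once, or does one go first? Where on the path does the saddle point sit? And how high is it?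

One convention for what comes next: by bond order is meant the Wiberg bond order in the IAO basis, by charge the IAO charge, at B3LYP-D3(BJ)/def2-SVP.

How does the path run? The path runs in one stage. And the sequence? Along the path C3-N2 changes before C9-N2. You begin with a ring that has C3-N2 measuring 1.45 Å at the reactant end of the path and C9-N2 measuring 1.44 Å. The saddle point shows 2.02 Å for C3-N2 and 1.57 Å for C9-N2 at the transition state.

How far has each bond come? C3-N2 stands at 56% of its change in bond order, while C9-N2 stands at 18% of its change in bond order. The bond order of C3-N2 at the transition state, 0.41, is smaller than that of C9-N2, 0.78. What about the two bonds that gain order? The optimised structure has a bond order of 1.16 for C3-C9 at the transition state and a bond order of 1.47 for N2-N8. For the step as a whole you get a synchronicity of 0.49 at the transition state. And its place on the path? The saddle point is early.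

What happens to the charges at the two ends of C3-N2? At the nitrogen end stands -0.13 e on N2 at the reactant end of the path, against -0.26 e on N2 at the transition state. At the carbon end stands 0.11 e on C3 at the reactant end of the path, against 0.15 e on C3 at the transition state.

Now the energy. For all that follows, the level is ωB97M-V/def2-TZVP//B3LYP-D3(BJ)/def2-SVP in the gas phase and the energies are given in free energy (harmonic, 1 atm), unless something else is named; a barrier is counted from the minimum at the reactant end of the path. To get across the saddle point, the molecule has to pass a 23.7 kcal/mol barrier in free energy (harmonic, 1 atm) above the minimum at the reactant end of the path at ωB97M-V/def2-TZVP//B3LYP-D3(BJ)/def2-SVP in the gas phase. Where does the step end? It ends with a reaction energy of -29.1 kcal/mol in free energy (harmonic, 1 atm) between the minima at the two ends of the path at ωB97M-V/def2-TZVP//B3LYP-D3(BJ)/def2-SVP in the gas phase.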